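`[CH2:2]=[N+:7]=[N-:4].CC(=O)C1=CC(=O)[CH:9]=[CH:5]C1=O`

The ring of atoms in which the bonds change at the saddle point holds five atoms, C2, N7, N4, C9 and C5, and each of them can be picked out of the labelled reaction: `[CH2:2]=[N+:7]=[N-:4].CC(=O)C1=CC(=O)[CH:9]=[CH:5]C1=O>>CC(=O)C1=CC(=O)[C@@H:9]2[N:4]=[N:7][CH2:2][C@@H:5]2C1=O`. As drawn, from left to right, this step is a 1,3-dipolar cycloaddition of a diazo compound to an alkene.

On the left stands diazomethane, `[CH2:2]=[N+:7]=[N-:4]`. It is a chain of three heavy atoms: the methylene carbon C2, the central nitrogen N7 with a formal plus charge, and the end nitrogen N4 with a formal minus charge. C2 carries two hydrogens, and the two nitrogens carry no group at all.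

The other molecule is an acetyl-substituted benzoquinone, `CC(=O)C1=CC(=O)[CH:9]=[CH:5]C1=O`. Its six-membered carbon ring holds two ketone groups opposite each other and two carbon-carbon double bonds. One double bond joins the ring carbon that bears the acetyl group to a ring carbon with one hydrogen. This double bond takes no part in the step and stands unchanged in the product. The other double bond is the reacting one, C5-C9, and each of its carbons carries one hydrogen. Each of them also sits next to a ring ketone carbon. The ketone carbon beside C5 is bonded directly to the ring carbon with the acetyl group. The ketone carbon beside C9 is bonded to the ring carbon with one hydrogen. The two ends of the alkene therefore differ, and the acetyl group stands on the side of C5.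

Now the bonds. Two bonds form: the new bond C2-C5 joins the methylene carbon to the acetyl side of the alkene, and the new bond N4-C9 joins the end nitrogen to the other alkene carbon. C2-N7 drops to a single bond, and C5-C9 drops to a single bond. Nothing breaks as drawn.

The product is `CC(=O)C1=CC(=O)[C@@H:9]2[N:4]=[N:7][CH2:2][C@@H:5]2C1=O`. Its formal charges are gone, and C5 and C9 are drawn as stereocentres, each still with its hydrogen. The six-membered carbon ring survives, and C5-C9 is now shared with a second ring that runs through C2, N7 and N4.

Counted from the complex of the two partners, the energies are electronic, at B3LYP-D3(BJ)/def2-SVP in the gas phase; how far a bond has come is measured by the share made of its change in Wiberg bond order from end to end of the path. The barrier comes to 13.3 kcal/mol, the reaction energy to -17.2 kcal/mol. At the saddle point C2-C5 measures 2.14 Å (bond order 0.40) and N4-C9 measures 2.35 Å (bond order 0.26). At the saddle point the two forming bonds have come 35% of their way on the mean; its class, 657 steps computed alike, has a median of 34%, with eight of ten from 27% to 39%: this step lies inside that span. Up to a reaction energy of -23.3 kcal/mol, their median, these steps make up the more downhill half, with saddle points at a median of 32%; the other half at 37%: in this class the bonds have come less far at the saddle points of the more downhill steps; this step is of the less downhill half. Its class beside two others computed alike, in the order of their median reaction energies; each gives that median and the median of how far the bonds have come at the saddle points: a 1,3-dipolar cycloaddition of an azimine to an alkyne, 158 steps: -51.5 kcal/mol, 30%; this step's class, 657 steps: -23.3 kcal/mol, 34%; a Diels-Alder reaction of an azine with an alkene, 210 steps: -7.0 kcal/mol, 42%. Within 7 points of the median of this step's class: there lie eight of ten or more of its steps, and so much a next step of the class has to allow for; less far the more downhill that next step is. On the same geometries the more reliable ωB97M-V/def2-TZVP gives this step a reaction energy of -26.0 kcal/mol. At ωB97M-V/def2-TZVP the median reaction energy for this step's class would be about -31 kcal/mol in place of -23.3 kcal/mol. At ωB97M-V/def2-TZVP the median reaction energy for the Diels-Alder reaction of an azine with an alkene would be about -13 kcal/mol in place of -7.0 kcal/mol.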